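Which bonds change in each of the two reactions drawn here, and what does the calculation give for the climb of each from its reactant to its saddle point?

Drawn with labels, `C[C:10](CO[CH:5]=[O:7])([C:11]#N)[CH3:13]>>C[C:10](CO[CH:5]([OH:7])[C:11]#N)=[CH2:13]` is the first reaction, and `C/[CH:2]=[CH:6]\N=[C:4](\N)[N:1](C)C>>C[CH:2]([CH:6]1N=[C:4]1N)[N:1](C)C` is the second reaction.

The first reaction starts from a formate ester. Its formyl carbon C5 carries a hydrogen atom, a double bond to the oxygen O7, and a single bond to the ester oxygen. That ester oxygen is joined through a methylene group to the quaternary carbon C10. Besides the methylene group, C10 bears three further groups: a plain methyl group, a second methyl group whose carbon is labelled C13, and a cyano group whose carbon is labelled C11. One of the three hydrogens on C13 is named H13. The reactant holds no ring, and no atom in it bears a formal charge.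

Two bonds form in this step and two bonds break. C5-C11 forms, which puts the cyano group on the formyl carbon. O7-H13 forms, which turns the carbonyl oxygen into the oxygen of a hydroxyl group. C10-C11 breaks, which takes the cyano group off the quaternary carbon. C13-H13 breaks, which takes a hydrogen off the methyl carbon. Two further bonds change their order in the same step: C10-C13 rises to a double bond, and C5-O7 drops to a single bond. Read by its moving parts, the cyano group travels from C10 to C5, and H13 travels from C13 to O7. At the transition state the reacting atoms C5, O7, H13, C13, C10 and C11 form a ring of six atoms.

The product holds several things that the reactant lacked. C13 is now a methylene end, tied to C10 by a double bond. C10 has three neighbours in place of four: the plain methyl group, the methylene group of the chain, and C13. C5 now bears four different groups: its hydrogen, the chain oxygen, the hydroxyl group and the cyano group. The carbon-nitrogen triple bond of the cyano group stands on both sides of the arrow.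

All barriers here stand at ωB97M-V/def2-TZVP on geometries from B3LYP-D3(BJ)/def2-SVP in the gas phase; each barrier is counted from the minimum at the reactant end of the path. Zero-point and thermal terms come from a frequency calculation at B3LYP-D3(BJ)/def2-SVP, at 298.15 K. The barrier of the first reaction, kind by kind, in kcal/mol: 91.8 (electronic energy), 88.0 (with zero-point energy), 87.3 (enthalpy), 89.5 (free energy, harmonic, 1 atm), 89.0 (free energy, low modes after Grimme, 1 M).

The second reaction starts from an open chain that holds three nitrogen atoms. A methyl group is bonded to C2, C2 is double-bonded to C6, and C6 is joined to an unlabelled nitrogen atom. That nitrogen is double-bonded to C4. C4 also carries an amino group and the nitrogen N1, and N1 bears two methyl groups, which makes it a dimethylamino group. C2 and C6 carry one hydrogen each. Here too the reactant holds no ring and no formal charge.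

Two bonds form in this step and one breaks. C4-C6 forms, and N1-C2 forms. N1-C4 breaks. C6-C2 drops to a single bond. Read by its moving parts, the dimethylamino group travels from C4 to C2. The product has a three-membered ring, made of C4, C6 and the unlabelled nitrogen. The double bond between that nitrogen and C4 stands on both sides of the arrow, and in the product it lies inside the ring. The amino group stays on C4. At the transition state the reacting atoms N1, C2, C6 and C4 form a ring of four atoms.

At the end, C2 carries four single bonds, to its methyl group, its hydrogen, N1 and C6. C6 carries four single bonds as well, to its hydrogen, C2, C4 and the ring nitrogen. Every hydrogen stays on the atom that held it in the reactant.

The barrier of the second reaction, kind by kind, in kcal/mol: 88.1 (electronic energy), 85.6 (with zero-point energy), 84.9 (enthalpy), 87.0 (free energy, harmonic, 1 atm), 86.7 (free energy, low modes after Grimme, 1 M).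

Moving the standard state from 1 atm to 1 M leaves both free-energy barriers as they are: in each reaction one species goes in and one saddle point comes out. Apart from the standard state, the last step moves the first reaction's barrier by about -0.5 and the second's by about -0.4 kcal/mol: the low modes' treatment after Grimme.

Back at the drawings, the two reactants have a common build. Each is drawn with nine heavy atoms, six of them carbon; the formate ester adds one nitrogen and two oxygens, and the open chain of the second reaction adds three nitrogens. In each reaction a group travels from one carbon to another: the cyano group in the first reaction, the dimethylamino group in the second reaction. The two part ways in what else moves and in what is left at the end. The first reaction also carries a hydrogen from a carbon to an oxygen, and its product is still an open chain, with one double bond at the start and one at the end, in a new place. The second reaction starts with two double bonds in its chain and ends with one, inside a new ring. Their reacting atoms form rings of different sizes at the transition state, six atoms in the first reaction and four in the second.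

Held side by side, one or more of the bonds that form or break in the first reaction end at a hydrogen atom, in the second reaction none does; both start from one molecule and end as one; the two are paired because their electronic barriers lie within 5.0 kcal/mol, their heavy atoms within three, they share no molecule and are not of one class. The first reaction's barrier is the higher in both: by 3.7 kcal/mol in electronic energy and by 2.3 kcal/mol in free energy (low modes after Grimme, 1 M), a gap narrower by 1.4 kcal/mol. Zero-point energy gives -1.3, the step to enthalpy 0.0, the step to free energy +0.1 and the last step -0.2 kcal/mol to the first reaction's barrier less the second's: in sum -1.4 kcal/mol, from +3.7 kcal/mol in electronic energy to +2.3 kcal/mol in free energy (low modes after Grimme, 1 M); a plus raises the first reaction's barrier against the second's. No other step moves the gap as far as zero-point energy does; among pairs of this kind (a hydrogen at the changing bonds in one reaction alone; both from one molecule to one) drawn as this one is, computed alike, in which one step leads at all, it is that step in 74 of every 100. With zero-point energy the first reaction's barrier changes by -3.8 and the second reaction's by -2.5 kcal/mol: the lower step, by 1.3 kcal/mol, is the first reaction's.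

In the formate ester, C13-H13 breaks on one of the two methyl groups of the quaternary carbon C10, and its hydrogen H13 goes to the carbonyl oxygen O7. In the calculation, above 2,500 cm-1 the first reaction has nine modes in the reactant and eight at the saddle point, the second thirteen and thirteen; in both the first count equals the number of bonds to hydrogen atoms; the first reaction has one such mode fewer at its saddle point and one bond to hydrogen that breaks, C13-H13; the second reaction has none fewer and none that breaks. Turning to the hydrogens of both molecules and to everything else, of the two zero-point steps the modes above 2,500 cm-1 give -4.8 in the first reaction and -0.2 kcal/mol in the second, 4.6 kcal/mol apart, the lower in the first reaction; all other modes together give +1.0 in the first and -2.3 kcal/mol in the second. For the present pair, as in 79 of 100 pairs of this kind, the reaction with a hydrogen among the atoms whose bonds form or break has the lower zero-point step; this share is counted over all pairs of the kind, and asks only which zero-point step is the lower. Stretches of bonds to hydrogen make up the modes above 2,500 cm-1; the first reaction's saddle point has one such stretch fewer than the reactant, that of the bond to hydrogen that breaks, and that stretch's zero-point energy comes off the barrier; the modes above 2,500 cm-1 put 4.6 kcal/mol between the two zero-point steps, and all other modes together take back 3.3 kcal/mol of it.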